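`Br[C:2]([CH:8]=[CH2:1])=[CH2:4].C[CH:9]=[O:6]`

Two bonds have to form here, C4-C9 and C1-O6. Alongside them C9-O6 drops to a single bond, C4-C2 and C8-C1 each drop to a single bond, and C2-C8 rises to a double bond. Read around the board, the four carbons C4, C2, C8 and C1 of the diene `[CH2:1]=[CH:8][C:2](=[CH2:4])Br` and the two atoms C9 and O6 of the carbonyl group are the whole of what reacts. Bromine stays on C2 throughout.

We have this step twice over, and the two versions differ in one group. The methyl member takes the aldehyde `C[CH:9]=[O:6]`, the trifluoromethyl member the aldehyde `[O:6]=[CH:9]C(F)(F)F`. The diene is the same in both. The group that differs stands on C9, and C9 is itself an atom that gains a bond, C4-C9. So the change sits directly on a reacting atom, at one end of the carbonyl group and one atom away from O6.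

What does that change do to the barrier? At the transition state, how far has each new bond come in each member? What charge stands on C9? And where does each member end up?

For the energies on this board, what follows is electronic energy at ωB97M-V/def2-TZVP on geometries from B3LYP-D3(BJ)/def2-SVP in the gas phase wherever nothing else is named, with each barrier counted from the separated molecules. The barrier is the place to begin. In the calculation, from the methyl member to the trifluoromethyl member the barrier in electronic energy above the separated molecules at ωB97M-V/def2-TZVP//B3LYP-D3(BJ)/def2-SVP in the gas phase goes down by 9.4 kcal/mol, from 26.8 kcal/mol to 17.4 kcal/mol.

Now we draw each member's transition state, with the reacting atoms in a ring of six atoms, exo in both members. By bond order is meant the Wiberg bond order in the IAO basis, by charge the IAO charge, at B3LYP-D3(BJ)/def2-SVP. We take C4-C9 to begin with, the new bond on the atom that bears the group, and with it the charges on C4, C1 and O6. The calculation finds that the two members are about the same in the share of its change in bond order that C4-C9 has made, the charge on C4, the charge on C1 and the charge on O6, all at the transition state.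

That leaves the other new bond, C1-O6, whose oxygen is bonded to C9. How far has it come in each member? In the optimised structures, the share of its change in bond order that C1-O6 has made at the transition state of the methyl member, 36%, is larger than that at the transition state of the trifluoromethyl member, 30%. Which of the two new bonds has come further in the trifluoromethyl member? There, C4-C9 is further along than C1-O6 at the transition state of the trifluoromethyl member.

Then the atom that bears the group. What charge does C9 carry in each member? For this atom the computed charges say that the charge on C9 at the transition state of the methyl member, 0.18 e, is more positive than that at the transition state of the trifluoromethyl member, 0.11 e.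

Where does the step end? C2-C8 is now the double bond of the ring, with bromine on C2 and the group on C9, next to O6: `C[C@H]1CC(Br)=CCO1` for the methyl member, `FC(F)(F)[C@@H]1CC(Br)=CCO1` for the trifluoromethyl member. Between the two sides of each step, the calculation has it that the reaction energy in electronic energy between the separate, relaxed molecules of the two sides at ωB97M-V/def2-TZVP//B3LYP-D3(BJ)/def2-SVP in the gas phase for the methyl member, -28.5 kcal/mol, is higher than that for the trifluoromethyl member, -36.6 kcal/mol.

We close with the barrier again, and this comparison is for us to lay beside the one we began with: the barrier in electronic energy above the separated molecules at B3LYP-D3(BJ)/def2-SVP in the gas phase for the trifluoromethyl member, 11.2 kcal/mol, is lower than that for the methyl member, 21.4 kcal/mol.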